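We have the same two molecules on the board for every path today. On the left stands `CC/[CH:4]=[CH:9]/[CH:1]=[CH2:3]`, a diene with an ethyl group on C4 and a methylene end at C3. On the right stands `FC[CH:6]=[O:8]`, an aldehyde with a fluoromethyl group on C6 and its double bond C6-O8. What differs is how they join. C3 and C4 each need a new partner, and the partners on offer are C6 and O8. There are two ways to pair them. In the ortho way, C4-C6 forms and C3-O8 forms, as in `CC/[CH:4]=[CH:9]/[CH:1]=[CH2:3].FC[CH:6]=[O:8]>>CC[C@@H:4]1[CH:9]=[CH:1][CH2:3][O:8][C@@H:6]1CF`. In the meta way, C3-C6 forms and C4-O8 forms, as in `CC/[CH:4]=[CH:9]/[CH:1]=[CH2:3].FC[CH:6]=[O:8]>>CC[C@H:4]1[CH:9]=[CH:1][CH2:3][C@@H:6](CF)[O:8]1`.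

Each way then splits once more by name, into endo and exo, with the same bonds made inside a pair. For the ortho way the two products are `CC[C@@H:4]1[CH:9]=[CH:1][CH2:3][O:8][C@@H:6]1CF` and `CC[C@@H:4]1[CH:9]=[CH:1][CH2:3][O:8][C@H:6]1CF`; for the meta way they are `CC[C@H:4]1[CH:9]=[CH:1][CH2:3][C@@H:6](CF)[O:8]1` and `CC[C@@H:4]1[CH:9]=[CH:1][CH2:3][C@@H:6](CF)[O:8]1`. Inside each pair the drawings differ in the relative configuration of C4 and C6. That leaves us four paths from one starting point. Two bonds form on each, and a six-membered ring closes with O8 in it. Reading along the ortho reaction, C9-C1 rises to a double bond, while C4-C9, C1-C3 and C6-O8 each drop to a single bond. The meta reaction does the same to those bonds.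

At the transition state of all four, the reacting atoms form a ring of six atoms. Before we ask anything of these structures, we settle one convention: the bond orders are of Wiberg's kind, in the IAO basis and the charges are IAO charges, at B3LYP-D3(BJ)/def2-SVP. Now the open questions. How far have the new bonds come on each path? How high is each barrier? What differs between the four transition states, and what goes with the barrier?

We follow the ortho pair to the transition state: on average the two forming bonds stand at 42% of their change in bond order at the transition state of the endo ortho path, and on average the two forming bonds stand at 41% of their change in bond order at the transition state of the exo ortho path. Now the meta pair: on average the two forming bonds stand at 40% of their change in bond order at the transition state of the endo meta path, and on average the two forming bonds stand at 40% of their change in bond order at the transition state of the exo meta path.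

Next come the energies, and we fix their terms: what follows is electronic energy at ωB97M-V/def2-TZVP on geometries from B3LYP-D3(BJ)/def2-SVP in the gas phase, with each barrier counted from the separated molecules, wherever nothing else is named. In the calculation, in rising order of the barrier in electronic energy above the separated molecules at ωB97M-V/def2-TZVP//B3LYP-D3(BJ)/def2-SVP in the gas phase: the endo meta path, 19.0 kcal/mol; the exo meta path, 20.7 kcal/mol; the endo ortho path, 23.0 kcal/mol; the exo ortho path, 26.0 kcal/mol. We set the two meta paths side by side: the barrier in electronic energy above the separated molecules at ωB97M-V/def2-TZVP//B3LYP-D3(BJ)/def2-SVP in the gas phase of the endo meta path lies 1.7 kcal/mol below that of the exo meta path. For that pair, the endo meta path is favoured over the exo meta path, of the paths computed. Now we keep the endo name and change the pairing of atoms: the barrier in electronic energy above the separated molecules at ωB97M-V/def2-TZVP//B3LYP-D3(BJ)/def2-SVP in the gas phase of the endo ortho path lies 4.0 kcal/mol above that of the endo meta path.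

Where does each transition state stand along its path? For the meta pair, the transition state of the endo meta path is early, and the transition state of the exo meta path is early. For the ortho pair, the transition state of the endo ortho path is central, and the transition state of the exo ortho path is central. How evenly do the two new bonds come along? In rising order of the synchronicity at the transition state: the endo meta path, 0.79, and the exo meta path, 0.79, about the same; the endo ortho path, 0.91, and the exo ortho path, 0.95, about the same.

We turn to the atoms that meet. On the meta side we read C3 with a charge of -0.29 e at the transition state of the endo meta path, C4 with a charge of 0.03 e and C6 with a charge of 0.16 e. On the ortho side we read C4 with a charge of -0.13 e at the transition state of the endo ortho path, C3 with a charge of -0.13 e and C6 with a charge of 0.15 e. That leaves the oxygen: in rising order of the charge on O8 at the transition state: the endo meta path, -0.48 e, and the exo meta path, -0.48 e, about the same; the endo ortho path, -0.44 e, and the exo ortho path, -0.43 e, about the same.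

Does the charge on O8 go along with the barrier here?

Among the four paths, in every pair that differs in both, the lower barrier in electronic energy above the separated molecules at ωB97M-V/def2-TZVP//B3LYP-D3(BJ)/def2-SVP in the gas phase goes with the more negative charge on O8 at the transition state; in two further pairs the barrier differs though that charge does not.

Now the reaction energies. In the calculation, in rising order of the reaction energy in electronic energy between the separate, relaxed molecules of the two sides at ωB97M-V/def2-TZVP//B3LYP-D3(BJ)/def2-SVP in the gas phase: the endo meta path, -31.6 kcal/mol; the exo meta path, -30.0 kcal/mol; the endo ortho path, -28.1 kcal/mol; the exo ortho path, -26.8 kcal/mol.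

Does the reaction energy go along with the barrier here?

Among the four paths, the reaction energy between the separate, relaxed molecules of the two sides rises with the barrier in electronic energy above the separated molecules at ωB97M-V/def2-TZVP//B3LYP-D3(BJ)/def2-SVP in the gas phase.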